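`C[C:1]#[N+:4][CH2-:7].COC[C:9]#[C:6]C>>COC[C:9]1=[C:6](C)[CH2:7][N:4]=[C:1]1C`

`C[C:1]#[N+:4][CH2-:7].CC[C:9]#[C:6]C>>CC[C:9]1=[C:6](C)[CH2:7][N:4]=[C:1]1C`

Taken from left to right as drawn, each of the two reactions is a 1,3-dipolar cycloaddition of a nitrile ylide to an alkyne.

Both the methoxymethyl member and the ethyl member start from the same nitrile ylide: C1 carries a methyl group and is triple-bonded to the positively charged N4, and N4 in turn carries C7, a methylene end with the negative charge. Each member pairs this ylide with an alkyne whose triple bond runs between C9 and C6, with a methyl group on C6. The right-hand side of each reaction is one neutral molecule, a five-membered ring made up of C1, N4, C7, C6 and C9. That ring has two bonds the left-hand side lacks: C1-C9 forms and C7-C6 forms. The two triple bonds are gone. C9-C6 is a double bond on the right, and the ylide's triple bond between carbon and nitrogen is a double bond in the ring as well. The formal charges are gone too.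

The one group that is changed sits on C9: a methoxymethyl group in the methoxymethyl member, an ethyl group in the ethyl member. C9 is an atom whose bonds change, so the group stands directly on an alkyne carbon on the left and directly on a ring carbon on the right. In both groups a methylene carbon is attached to C9; beyond it, the methoxymethyl group has an oxygen carrying a methyl group, and the ethyl group has a methyl group.

Lower means more negative or less positive, and a lower member is named only where the two differ by more than 1.0 kcal/mol; at neither level is a structure relaxed again: reactants and products stand as optimised at B3LYP-D3(BJ)/def2-SVP; a reaction energy is, for both members, the difference between the separate, relaxed molecules of the two sides, left-hand side subtracted from right-hand side; neither the kind of energy nor the medium changes: each number is an electronic reaction energy in the gas phase.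

The reaction energies at B3LYP-D3(BJ)/def2-SVP are -93.5 kcal/mol (the methoxymethyl member) and -90.8 kcal/mol (the ethyl member), so that the methoxymethyl member lies 2.7 kcal/mol lower.

At ωB97M-V/def2-TZVP the methoxymethyl member shows a reaction energy of -97.0 kcal/mol, the ethyl member one of -94.7 kcal/mol; the two differ by 2.3 kcal/mol, with the methoxymethyl member the lower.

The difference, the ethyl member's reaction energy less the methoxymethyl member's, is itself a reaction energy: that of a formal exchange, the ethyl member's reaction run forwards and the methoxymethyl member's run backwards.

The step from B3LYP-D3(BJ)/def2-SVP to ωB97M-V/def2-TZVP changes the reaction energy of the methoxymethyl member by -3.5 kcal/mol and that of the ethyl member by -3.9 kcal/mol; that takes the difference from +2.7 kcal/mol to +2.3 kcal/mol: a change of 0.4 kcal/mol.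

For this class the count runs over 330 pairs, which draw on 305 reactions: a pair's difference changes by a median of 0.4 kcal/mol, against 2.9 kcal/mol for a reaction energy alone, both as sizes; in eight pairs out of ten the change is 0.7 kcal/mol or less; a lower member is named at B3LYP-D3(BJ)/def2-SVP in 193 pairs; at ωB97M-V/def2-TZVP that member stays lower in 174, gives way in none, and the call is too close in 19; the pairs counted for the class include this pair.

For one more pair from the class, the difference at B3LYP-D3(BJ)/def2-SVP serves as the estimate at ωB97M-V/def2-TZVP, to within 0.7 kcal/mol eight times out of ten; the ranking is kept in 174 of 193 ranked pairs; a difference changes by 0.4 kcal/mol in the median, a reaction energy on its own shifts by 2.9 kcal/mol: at least twice as much; what is measured is the change of level, not the error of either level.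

Carried over unchanged, this pair's difference would be off by 0.4 kcal/mol, within the 0.7 kcal/mol allowed; the methoxymethyl member stays the lower member, at B3LYP-D3(BJ)/def2-SVP and at ωB97M-V/def2-TZVP.

How often such an estimate holds was counted on some computed cases of the class; for further cases it may hold less often.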